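`O=C(C(F)(F)F)[C:5]1=[C:7](C(F)(F)F)[O:1][C:4](=[O:3])[C:9]1=[O:2]>>[O+:3]#[C-:4].O=C(C(F)(F)F)[C:5]([C:7](C(F)(F)F)=[O:1])=[C:9]=[O:2]`

`CC[C:5]1=[C:7](C(F)(F)F)[O:1][C:4](=[O:3])[C:9]1=[O:2]>>CC[C:5]([C:7](C(F)(F)F)=[O:1])=[C:9]=[O:2].[C-:4]#[O+:3]`

Each of the two reactions drawn here, read from left to right, is a loss of carbon monoxide from a furan-2,3-dione to an alpha-oxoketene.

Same in both: a five-membered ring with one oxygen in it. Going round the ring, the atoms are O1, C4, C9, C5, C7, then back to O1. C4 is a carbonyl carbon carrying O3, C9 is a carbonyl carbon carrying O2, and C5 and C7 share the ring's carbon-carbon double bond. C7 carries a trifluoromethyl group in both reactants.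

Two bonds break, O1-C4 and C4-C9, the two ring bonds to C4. No bond forms between atoms that start unbonded. C4 comes away with O3 as carbon monoxide, and the ring opens to a chain. O1-C7 rises to a double bond, C5-C7 drops to a single bond, C9-C5 rises to a double bond, and C4-O3 rises to a triple bond. C9 keeps O2 and ends as the middle carbon of the ketene.

The one change is the group on C5: a trifluoroacetyl group in the trifluoroacetyl member, an ethyl group in the ethyl member. C5 is in neither breaking bond, but it is bonded directly to C9, an atom of a breaking bond, and both of its ring bonds change order as drawn.

Carbon monoxide is a product in both reactions. In the ketene, C7 with O1 and its trifluoromethyl group is now a trifluoroacetyl group on C5. The trifluoroacetyl member's ketene therefore has two trifluoroacetyl groups on C5, and the ethyl member's ketene has one trifluoroacetyl group and one ethyl group there.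

A barrier means, for both members, the height above the reactant at its lowest located minimum; no structure is optimised anew for the other kind of energy: geometries and harmonic frequencies are those of B3LYP-D3(BJ)/def2-SVP; the level and the medium stay the same throughout: B3LYP-D3(BJ)/def2-SVP, in the gas phase; gaps of 1.0 kcal/mol or less are left uncalled; the zero-point-corrected energy is the electronic energy plus the zero-point energy of the harmonic vibrations.

The barriers in electronic energy are 23.7 kcal/mol for the trifluoroacetyl member and 28.4 kcal/mol for the ethyl member; the gap is 4.7 kcal/mol, and the lower barrier is the trifluoroacetyl member's.

In the zero-point-corrected energy one finds a barrier of 21.1 kcal/mol for the trifluoroacetyl member and of 25.8 kcal/mol for the ethyl member: the two lie 4.7 kcal/mol apart, and the trifluoroacetyl member has the lower barrier.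

With the change of the kind of energy the trifluoroacetyl member's barrier moves by -2.6 kcal/mol and the ethyl member's by -2.6 kcal/mol: taken as the ethyl member's barrier less the trifluoroacetyl member's, the gap is +4.7 kcal/mol before the change and after, no move to the tenth.

Across 345 counted pairs of 238 reactions in this class, the same change of the kind of energy moves a barrier by 2.8 kcal/mol in the median and a pair's gap by 0.1 kcal/mol, sizes without sign; eight of ten gaps move by 0.2 kcal/mol or less; among the 196 pairs with a called gap in electronic energy the order is the same in the zero-point-corrected energy for 191, the other way round for none and too close to call for 5; this pair is among those counted.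

Turning to a further pair of the class, the gap in the zero-point-corrected energy is estimated as the gap in electronic energy, plus or minus 0.2 kcal/mol in eight cases of ten; against a gap's 0.1 kcal/mol, a barrier's own median move is 2.8 kcal/mol: twice as much or more; how true the harmonic treatment is lies outside these numbers.

The gap of this pair moves by 0.0 kcal/mol, which lies within the 0.2 kcal/mol of eight in ten; the trifluoroacetyl member has the lower barrier in electronic energy and in the zero-point-corrected energy alike: the order holds.

How often such an estimate holds was counted on some computed cases of the class; for further cases it may hold less often.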